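What can be said before any calculation? In `FC(F)[c:8]1nc[cH:5][n:4][n:2]1` the difluoromethyl group sits on C8, which is bonded to N2 and to a ring nitrogen that carries no label, while C5 carries a hydrogen and is bonded to N4. In `[CH:1]#[C:9]Cc1ccccc1F` a methylene group bearing a fluorophenyl ring sits on C9, and its alkyne partner C1 carries a hydrogen. The reaction as drawn is `FC(F)[c:8]1nc[cH:5][n:4][n:2]1.Fc1ccccc1C[C:9]#[CH:1]>>Fc1ccccc1C[c:9]1[c:8](C(F)F)nc[cH:5][cH:1]1.[N:4]#[N:2]`. Read atom by atom, two bonds form, C8-C9 and C5-C1, and two break, C8-N2 and N4-C5. The difluoromethyl group and the methylene group end on neighbouring ring carbons of `Fc1ccccc1Cc1cccnc1C(F)F`, a six-membered ring with one nitrogen, and the atoms N2 and N4 leave as `N#N`.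

The step drawn here, read from left to right, is a Diels-Alder reaction of a triazine or pyridazine with an alkyne in which dinitrogen leaves in the same kinetic step. From the saddle point the path followed at this level leads down to the aromatic ring and dinitrogen and passes the bicyclic adduct's geometry without stopping at a minimum.

Before trusting any number, one has to know where the structures come from. The saddle point and the minima on both sides were optimised at B3LYP-D3(BJ)/def2-SVP, and each further level here is a single point on those structures. Energies are given in electronic energy at B3LYP-D3(BJ)/def2-SVP in the gas phase and a barrier is counted from the complex of the two partners, unless something else is named. Two questions stay open. How high is this saddle point, and how much does the figure depend on the level that is asked? And what happens to the reaction energy when the level is changed?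

At the level of the geometry, the calculation finds a 27.8 kcal/mol barrier at B3LYP-D3(BJ)/def2-SVP in the gas phase, in electronic energy, above the complex of the two partners. The two ends of the path are separated by a -94.8 kcal/mol reaction energy at B3LYP-D3(BJ)/def2-SVP in the gas phase, in electronic energy, between the minima at the two ends of the path.

One figure from one level settles little for a sceptic, so the next test is a further level. On the same structures this single point brings a 29.7 kcal/mol barrier at M06-2X/6-311+G(d,p)//B3LYP-D3(BJ)/def2-SVP in the gas phase, in electronic energy, above the complex of the two partners. Its figure for the whole step is a -96.2 kcal/mol reaction energy at M06-2X/6-311+G(d,p)//B3LYP-D3(BJ)/def2-SVP in the gas phase, in electronic energy, between the minima at the two ends of the path. What is the difference in the barrier? In electronic energy in the gas phase, the change from B3LYP-D3(BJ)/def2-SVP to M06-2X/6-311+G(d,p)//B3LYP-D3(BJ)/def2-SVP raises the barrier, counted from the complex of the two partners, by 1.9 kcal/mol.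

The next level shares that functional and differs in the basis set. What does this second pairing report? Its single point brings a 27.9 kcal/mol barrier at M06-2X/6-31G(d)//B3LYP-D3(BJ)/def2-SVP in the gas phase, in electronic energy, above the complex of the two partners, and for the whole step it has a -97.7 kcal/mol reaction energy at M06-2X/6-31G(d)//B3LYP-D3(BJ)/def2-SVP in the gas phase, in electronic energy, between the minima at the two ends of the path. In electronic energy in the gas phase, the change from B3LYP-D3(BJ)/def2-SVP to M06-2X/6-31G(d)//B3LYP-D3(BJ)/def2-SVP moves the barrier, counted from the complex of the two partners, by 0.1 kcal/mol: the two values count as about the same.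

One level is still untested: it carries another functional on the basis set of the opening single point. What does it say of this one saddle point? The calculation arrives at a 32.4 kcal/mol barrier at ωB97X-D/6-311+G(d,p)//B3LYP-D3(BJ)/def2-SVP in the gas phase, in electronic energy, above the complex of the two partners. For the step as a whole there is a -95.8 kcal/mol reaction energy at ωB97X-D/6-311+G(d,p)//B3LYP-D3(BJ)/def2-SVP in the gas phase, in electronic energy, between the minima at the two ends of the path. In electronic energy in the gas phase, the change from B3LYP-D3(BJ)/def2-SVP to ωB97X-D/6-311+G(d,p)//B3LYP-D3(BJ)/def2-SVP raises the barrier, counted from the complex of the two partners, by 4.6 kcal/mol.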